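`c12c(noc2c(c(cc1)OCC(=O)[O-])Cl)-c1[n+](cccc1)[O-:5].[CH3:2][Cl:8]`

I look at two bonds, O5-C2 and C2-Cl8, in `c12c(noc2c(c(cc1)OCC(=O)[O-])Cl)-c1[n+](cccc1)[O-:5].[CH3:2][Cl:8]>>c12ccc(c(c2onc1-c1[n+]([O:5][CH3:2])cccc1)Cl)OCC(=O)[O-].[Cl-:8]`. O5-C2 forms, and C2-Cl8 breaks. In kind, the step is a displacement of halide from an alkyl halide by an anion. I read the left side. O5 is bonded to the positive nitrogen of a six-membered ring and carries a formal minus charge. C2 is a methyl carbon, bonded to Cl8. The carboxylate group carries a second minus charge at the other end of the substrate. On the right, O5 holds C2, the ring nitrogen stays positive, and Cl8 stands alone as chloride.

How high is the saddle point of this step? Does one number answer that, or several? Which kind of energy do I quote, and from which zero?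

I need an energy now, and I fix the terms: the zero is the isolated molecules, with gas-phase electronic energy, unless said otherwise. Energies and geometries stem from OrbMol v2, a neural network potential.

I begin with the bare electronic energy. The saddle point has a barrier of 30.2 kcal/mol above the isolated molecules, in electronic energy. The barrier is that of one starting conformer.

I move on to the next kind of energy the calculation offers. Free energy (Grimme's treatment of low modes, 298 K, 1 atm) in place of electronic energy raises the barrier measured from the isolated molecules by 11.5 kcal/mol. I need to be clear on the low modes. Each vibration's entropy is placed between that of a harmonic oscillator and that of a free rotor, the softer the vibration the closer to the rotor, while zero-point energy and enthalpy stay harmonic. The same saddle point now has a barrier of 41.7 kcal/mol above the isolated molecules, in free energy.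

Now the zero. Two partners offer two of them: the separate molecules, or the pair held together. I take the pair, and I go back to electronic energy. The saddle point has a barrier of 37.4 kcal/mol above the complex of both partners, in electronic energy. I state the gap between the two zeros plainly: counting from the complex of the two partners instead of the isolated molecules puts 7.2 kcal/mol on the electronic barrier. One last number remains, for the pair in the other kind of energy, and the saddle point has a barrier of 38.0 kcal/mol above the complex of the two partners, in free energy. The potential was trained to match ωB97M-V in def2-TZVPD.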